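The part that moves here is a single bond between aromatic rings, and I want to set two cases side by side. Compound P is `CC(=O)N1[C@H](C)CN(c2nc3[c:4]([c:2](-[c:6]4[c:5](C)ccc[cH:7]4)[n:3]2)[C:1](=O)N(Cc2cc(C(F)(F)F)cc(C(F)(F)F)c2)C[C@@H](C)CO3)C[C@@H]1C`, and it turns about C2-C6, which joins a pyrimidine ring to a benzene ring. Compound Q is `Cn1c2nc(OCc3ccccn3)c[n:13][c:12]2[c:10](-[c:16]2[n:15]ccc[c:17]2[O:14][CH:11](F)F)[n:9]1`, and it turns about C16-C10, which joins a pyridine ring to the pyrazole ring of a fused pyrazole and pyrazine. The step, each time, is a biaryl-type turn through the plane. At the moving part, both have a single ring at one end of the bond and a fused system at the other, with a ring nitrogen on the fused end. They differ in the rings themselves: benzene against pyridine at the single end, pyrimidine against pyrazole at the fused end.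

Further out, the pyrimidine of compound P carries an acetylated piperazine with methyl groups, and its fused ring holds an amide and an ether. The amide nitrogen bears a benzyl group with trifluoromethyl groups. In compound Q, the pyrazine carries a pyridylmethoxy group and the pyrazole has a methyl group on nitrogen.

Energies are electronic, for the gas phase, and a barrier counts from the starting minimum. Structures and energies are those of the neural network potential OrbMol v2, which imitates ωB97M-V/def2-TZVPD; each barrier comes from one starting conformer only. In each case one way over the top was computed, and others may exist.

Take compound P first. Around C2-C6 of compound P, C4 belongs to a fused ring, N3 is bare, C5 bears a methyl group and C7 bears a hydrogen. C1, attached to C4, is the carbonyl carbon of the amide. In the flat form of compound P C4 lines up with C7, and N3 with C5. In the form it leaves the twist about C2-C6 of compound P is about 85°, at the transition state 1°, in the form it reaches about 75°. C1···H7 of compound P closes to 2.08 Å at the transition state. The turn takes a climb of 14.2 kcal/mol to the saddle point for compound P. The end of compound P lies 1.2 kcal/mol above the start.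

Now compound Q. Of the four atoms beside the axis of compound Q, N15 is bare, C17 bears an ether oxygen, N9 is bare and C12 belongs to a fused ring. That oxygen, O14, carries C11, a carbon with a pair of fluorines. Going through the plane brings C17 of compound Q past N9 and N15 past C12. In the form it leaves the angle between the two ring planes of compound Q is about 45°, at the transition state 1°, in the form it reaches about 50°. The torsion C17-C16-C10-C12 of compound Q measures -179° at the transition state. At the transition state O14···N9 of compound Q is down to 2.69 Å. N15···N13 of compound Q at 3.03 Å is the closest contact on its side at the transition state. At the transition state the angle C16-C10-N9 of compound Q comes to 123°; it is 122° in the form it leaves and 122° in the form it reaches. C16-C10 of compound Q stays at 1.47 Å throughout. The motion takes a turn about C17-O14 of compound Q with it. The path runs through a saddle point 4.1 kcal/mol above the start for compound Q, with 1.3 kcal/mol for the reverse step of compound Q. The end of compound Q lies 2.8 kcal/mol above the start.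

Now the two together. The barrier of compound P is 10.1 kcal/mol higher than that of compound Q. More than the nearest groups differs between them.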